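The bonds to be made and broken in `CO[C:5](=[S:8])[O:7][c:6]1ccccc1>>CO[C:5]([S:8][c:6]1ccccc1)=[O:7]` are C6-S8, which forms, and C6-O7, which breaks. As drawn, from left to right, this step is a 1,3 shift of an aryl group from oxygen to sulfur in O-aryl thiono compounds. The reactant, `CO[C:5](=[S:8])[O:7][c:6]1ccccc1`, is built around C5, a carbon that bears three groups: a methoxy group, the sulfur atom S8 through a double bond, and the oxygen atom O7 through a single bond. S8 is terminal and has C5 as its one neighbour. O7 is a bridge, joined to C5 on one side and to C6 on the other. C6 is a ring carbon of a phenyl group that carries no substituent, and it is the carbon that changes partner. The two atoms it exchanges, O7 and S8, are both attached to C5. In the product, `CO[C:5](=[O:7])[S:8][c:6]1ccccc1`, S8 is the new bridge, joined to C5 and bearing the phenyl group through C6. O7 is now terminal: O7-C5 rises to a double bond, and C5-S8 drops to a single bond. Electronic energies in the gas phase, barriers from the reactant at its lowest located minimum; both levels on geometries from B3LYP-D3(BJ)/def2-SVP. The barrier of this step: 48.0 kcal/mol at M06-2X/def2-TZVP; 45.5 kcal/mol at ωB97M-V/def2-TZVP; the move, -2.5 kcal/mol. In its class the 253 steps computed alike have a median move of -2.6 kcal/mol; eight of ten of those steps lie between -2.8 kcal/mol and -2.4 kcal/mol: this step lies inside that span. For a next step of this class computed alike, add the class's median to its barrier at M06-2X/def2-TZVP and allow 0.2 kcal/mol either way for the barrier at ωB97M-V/def2-TZVP: the sum lay that near in eight of ten or more of the steps counted. Before anything is added, this step's two barriers stand 2.5 kcal/mol apart; with the median added the sum reads 45.4 kcal/mol and misses by 0.1 kcal/mol: within the allowance. This step is one of the 253 steps counted.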